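The question: which bonds change in the step `CS[C:9](=[S:3])[O:8][CH2:7][CH2:6]c1cccc(F)c1>>CS[C:9]([SH:3])=[O:8].Fc1cccc([CH:6]=[CH2:7])c1`, and what barrier does the calculation give for it?

The left side holds one molecule, `CS[C:9](=[S:3])[O:8][CH2:7][CH2:6]c1cccc(F)c1`. C9 carries three groups: the thione sulfur S3 by a double bond, a methylsulfanyl group by a single bond, and O8 by a single bond. O8 is joined to the methylene carbon C7. C7 is joined to C6, a second methylene carbon, which bears H6, one further hydrogen and a benzene ring with a fluorine meta to the side chain.

As drawn, from left to right, this step is a Chugaev elimination.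

The reacting atoms are H6, S3, C9, O8, C7 and C6, which in the reactant make an open chain from S3 through C9, O8, C7 and C6 to H6. At the saddle point the reacting atoms form a ring of six atoms. H6 passes from carbon to sulfur: H6-C6 breaks and H6-S3 forms. C7-O8 breaks as well, and this parts the reactant into two molecules. C6-C7 rises to a double bond, which leaves C6 with one hydrogen and the benzene ring, and C7 with two hydrogens; this alkene is `[CH2:7]=[CH:6]c1cccc(F)c1`. O8-C9 rises to a double bond and C9-S3 drops to a single bond. In the second product, `CS[C:9](=[O:8])[SH:3]`, C9 bears O8 as a carbonyl oxygen, S3 as a sulfanyl group carrying the former H6, and the methylsulfanyl group it had from the start.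

Counted from the reactant at its lowest located minimum: electronic energies, gas phase, geometries from B3LYP-D3(BJ)/def2-SVP throughout.

+5.6 kcal/mol: by so much this step's barrier moves from B3LYP-D3(BJ)/def2-SVP, 38.5 kcal/mol, to ωB97M-V/def2-TZVP, 44.1 kcal/mol.

Of its class 94 steps are computed alike: for them that move has a median of +6.1 kcal/mol, and eight of ten lie between +5.3 kcal/mol and +7.6 kcal/mol: this step lies inside that span.

For a next step of this class computed alike: add the class's median to the barrier at B3LYP-D3(BJ)/def2-SVP and allow for 1.5 kcal/mol: in eight of ten or more of these steps the sum lay that near the barrier at ωB97M-V/def2-TZVP.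

On this step itself 38.5 kcal/mol with the median added gives 44.6 kcal/mol, 0.5 kcal/mol from the 44.1 kcal/mol at ωB97M-V/def2-TZVP: within that allowance; taken as it is, the barrier at B3LYP-D3(BJ)/def2-SVP misses that at ωB97M-V/def2-TZVP by 5.6 kcal/mol; this step is itself among the 94 steps counted.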